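Start with the bonds that have to be made and broken, and read them off the atom labels in this reaction: `C[c:3]1[n:7][n:4][n:9](-c2cccc(-c3ccccc3Cl)c2)[n:6]1>>C[C:3]#[N+:6][N-:9]c1cccc(-c2ccccc2Cl)c1.[N:7]#[N:4]`. As drawn, from left to right, this step is a loss of dinitrogen from a 2,5-disubstituted tetrazole to a nitrile imine. Which bonds go? Two bonds break, C3-N7 and N9-N4. Is any bond made between atoms that stand apart in the reactant? None is: each pair of atoms bonded in the products is already bonded in the reactant, and what changes for such a pair is the bond order. Now look at the reactant itself. It has a five-membered ring of one carbon and four nitrogens, and as you go round it you meet C3, N7, N4, N9, N6 and then C3 again. What sits on these atoms? C3 carries a methyl group. N9 carries a benzene ring, while N4, N6 and N7 carry nothing beyond their ring neighbours. That benzene ring has one further substituent, a second benzene ring, placed meta to N9. The second ring has a chlorine on the carbon ortho to the bond that joins the two rings. No bond of either benzene ring is on the list of changes. What leaves? N7 and N4 depart as dinitrogen, a molecule with a triple bond between them. What stays behind is an open chain: C3 keeps its methyl group and has a triple bond to N6, which bears a formal positive charge. N6 stays joined to N9, which bears a formal negative charge and keeps its benzene ring. Geometries from B3LYP-D3(BJ)/def2-SVP; on them electronic energies in the gas phase, barriers from the reactant at its lowest located minimum. The barrier of this step: 39.0 kcal/mol at B3LYP-D3(BJ)/def2-SVP; 46.6 kcal/mol at ωB97M-V/def2-TZVP; the move, +7.6 kcal/mol. The class's own record, 125 steps computed alike: a median move of +7.9 kcal/mol, eight of ten from +6.8 kcal/mol to +9.0 kcal/mol: this step lies inside that span. The barrier at B3LYP-D3(BJ)/def2-SVP with the class's median added came within 1.1 kcal/mol of the barrier at ωB97M-V/def2-TZVP in eight of ten or more of these steps: allow for as much on a next step of the class. For this step too the sum came within the allowance: 46.9 kcal/mol, 0.3 kcal/mol from its barrier at ωB97M-V/def2-TZVP.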